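Only the structures and the bonds that change were open to the forecaster; no number of the calculation was. The step in question is `c1oc(cc1)CNC[N:3](Cc1occc1)CCC[CH2:4][Br:7]>>[Br-:7].[N+:3]1(CNCc2occc2)(Cc2ccco2)CCC[CH2:4]1`. The drawing shows a ring closure in which an amine drives out bromide from its own chain. The reactant carries two furan rings and a secondary amine, and a four-carbon chain ending in bromine stands on its tertiary nitrogen. The product is drawn as a five-membered ring with a positive nitrogen, beside a bromide ion. Between these structures, C4-N3 forms and Br7-C4 breaks.

The forecaster reasoned that N3 would attack C4 from behind the carbon-bromine bond. The forecaster judged that a neutral molecule would have to give separated charges in the gas phase. It reasoned that this would weigh on the barrier. Bromide was expected to be a good leaving group, which should work the other way. The forecaster thought the neighbouring nitrogen and the furan ring would lower the nucleophilicity of N3 a bit. The hydrogen of the secondary amine should reach toward the departing bromide and stabilise its growing negative charge. The forecaster argued that the furan rings could also help through their ring hydrogens. The forecaster pictured a transition state with the carbon-bromine bond strongly stretched and the bond between C4 and N3 fairly advanced.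

Behind both geometries and energies stands OrbMol v2, a neural network potential. Values are gas-phase electronic energy, measured from the minimum at the start of the path. Closing the ring here faces a 26.5 kcal/mol barrier. The blind guess of 24.0 kcal/mol for the barrier lay 2.5 kcal/mol too low. The products, a ring cation and a bromide ion, come with a reaction energy of 12.2 kcal/mol, from one end of the path to the other, where the products lie together as an ion pair. One starting conformer lies behind the barrier.

The geometry of the saddle point comes next. Wiberg bond orders stem from GFN2-xTB. On that measure the transition state has a Br7-C4 bond order of 0.54 at the saddle beside a C4-N3 bond order of 0.34. On the carbon-bromine side, the reactant has Br7-C4 measuring 1.95 Å in the path's first minimum, and the transition state has Br7-C4 at 2.51 Å at the saddle point. The forecast of 2.55 Å for Br7-C4 turned out 0.04 Å too long. On the nitrogen-carbon side, the product has a C4-N3 distance of 1.52 Å at the path's end, and the transition state has C4-N3 of length 2.00 Å at the saddle. The guess of 2.05 Å for C4-N3 came out 0.05 Å too long. The potential mimics ωB97M-V with def2-TZVPD. The reaction energy is uphill only because nothing solvates the ions in the gas phase: in a polar solvent such a ring closure runs downhill, to the ammonium salt.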